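The frontier orbital energies of the two reacting molecules are the starting point for the step drawn as `CC[N+:7](=[CH2:3])[O-:4].C/[CH:1]=[N:6]/C>>CC[N:7]1[CH2:3][N:6](C)[C@@H:1](C)[O:4]1`.

As drawn, from left to right, this step is a 1,3-dipolar cycloaddition of a nitrone to an imine.

Partner A is `[CH2:3]=[N+:7]([O-:4])CC`, which bears C3, O4 and N7, and partner B is `C/[CH:1]=[N:6]/C`, which bears C1 and N6. Partner A has the HOMO of partner A at -6.1 eV at B3LYP-D3(BJ)/def2-SVP and the LUMO of partner A at -0.7 eV at B3LYP-D3(BJ)/def2-SVP. Partner B has the HOMO of partner B at -6.7 eV at B3LYP-D3(BJ)/def2-SVP and the LUMO of partner B at 0.1 eV at B3LYP-D3(BJ)/def2-SVP. Which pairing of an occupied with an empty orbital lies closer in energy? The gap from the HOMO of partner A to the LUMO of partner B at B3LYP-D3(BJ)/def2-SVP, 6.2 eV, and the gap from the HOMO of partner B to the LUMO of partner A at B3LYP-D3(BJ)/def2-SVP, 6.0 eV, are about the same.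

The drawn structures then define the bond changes. Partner A carries an ethyl group on N7, which bears a formal positive charge; O4 bears a formal negative charge, and C3 is a methylene end. Partner B has a methyl group on C1 and another on N6. Two bonds have to form, C3-N6 and O4-C1. C3-N7 drops to a single bond, and N6-C1 drops to a single bond. The drawing shows N7-O4 as a single bond on both sides. The product is a five-membered ring of N7, C3, N6, C1 and O4, and both formal charges are gone. Do the two new bonds form in concert, or does one run ahead of the other? Does either partner pass electrons to the other?

Bond orders are Wiberg bond orders in the IAO basis and charges are IAO charges, at B3LYP-D3(BJ)/def2-SVP. At the endo transition state, the reacting atoms form a ring of five atoms. The optimised structure has lengths of 2.03 Å for C3-N6 and 1.98 Å for O4-C1 at the transition state. The new bonds there show C3-N6 with a bond order of 0.43 and O4-C1 with a bond order of 0.42. Among the bonds present in the reactants, the same structure has C3-N7 with a bond order of 1.38, N6-C1 with a bond order of 1.46 and N7-O4 with a bond order of 1.13. How far has each new bond come? C3-N6 has made 44% of its change in bond order, and O4-C1 has made 45% of its change in bond order. At the transition state, O4-C1 and C3-N6 are about equally far along, with a synchronicity of 0.99 at the transition state. Along the path C3-N6 and O4-C1 change together, and the path has a single stage. Where does this point lie between reactants and product? This is a central transition state. As for electron flow, the two partners carry a net charge of 0.01 e on partner A at the transition state and a net charge of -0.01 e on partner B at the transition state.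

Energies are given in enthalpy at ωB97M-V/def2-TZVP//B3LYP-D3(BJ)/def2-SVP in the gas phase, unless something else is named, and a barrier is counted from the separated molecules. How high is the step? The calculation gives a barrier in enthalpy above the separated molecules at ωB97M-V/def2-TZVP//B3LYP-D3(BJ)/def2-SVP in the gas phase that comes to 17.6 kcal/mol. What does it cost to bend each partner into shape? The electronic distortion energy of partner B at B3LYP-D3(BJ)/def2-SVP in the gas phase, 11.4 kcal/mol, is smaller than that of partner A, 20.9 kcal/mol. The 20.9 kcal/mol of electronic energy to distort partner A, the 11.4 kcal/mol of electronic energy to distort partner B and the electronic interaction energy of -19.1 kcal/mol between them add up to the barrier of 13.2 kcal/mol in electronic energy above the separated molecules at B3LYP-D3(BJ)/def2-SVP in the gas phase. Where does the step end? The path closes with a reaction energy in enthalpy between the separate, relaxed molecules of the two sides at ωB97M-V/def2-TZVP//B3LYP-D3(BJ)/def2-SVP in the gas phase that comes to -22.7 kcal/mol.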